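The case joins `ClC1=CCC=C1`, a five-membered ring with two double bonds and one methylene group, to `C=C(Cl)C=O`. In the labelled drawing `Cl[C:3]1=[CH:1]C[CH:8]=[CH:9]1`, chlorine sits on C3, an inner carbon of the four-carbon unit C1, C3, C9 and C8; its ends, C1 and C8, each carry one hydrogen and each adjoin the ring methylene. In `O=C[C:2](Cl)=[CH2:4]`, C2 bears both a chlorine and the aldehyde group, whereas C4 is an unsubstituted methylene end. The product `O=C[C@@:2]1(Cl)[C@H:8]2C[C@H:1]([C:3](Cl)=[CH:9]2)[CH2:4]1` shows what has to happen. C1-C4 forms and C8-C2 forms. C1-C3, C9-C8 and C4-C2 each drop to a single bond, and C3-C9 rises to a double bond. The chlorinated carbon C2 thus ends up attached to C8, the diene end remote from C3, and the methylene C4 is attached to C1, next to the chlorinated C3. At the saddle point the reacting atoms form a ring of six, and the located arrangement is exo, with the diene s-cis.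

The saddle point and the minima on both sides were optimised at B3LYP-D3(BJ)/def2-SVP; each further level is a single-point evaluation on those geometries. Two matters are open. How high is the barrier at the level of the geometries? And what does each of the other levels make of the same step?

On convention, energies are given in electronic energy at B3LYP-D3(BJ)/def2-SVP in the gas phase, unless something else is named, and a barrier is counted from the separated molecules. The optimisation level yields a 1.9 kcal/mol barrier in electronic energy above the separated molecules at B3LYP-D3(BJ)/def2-SVP in the gas phase. The accompanying quantity is a -30.0 kcal/mol reaction energy in electronic energy between the separate, relaxed molecules of the two sides at B3LYP-D3(BJ)/def2-SVP in the gas phase.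

The next level in the sequence returns a 6.1 kcal/mol barrier in electronic energy above the separated molecules at M06-2X/6-31G(d)//B3LYP-D3(BJ)/def2-SVP in the gas phase. Set against the starting level, in electronic energy in the gas phase, the change from B3LYP-D3(BJ)/def2-SVP to M06-2X/6-31G(d)//B3LYP-D3(BJ)/def2-SVP raises the barrier, counted from the separated molecules, by 4.2 kcal/mol. For the two sides of the equation this level has a -35.4 kcal/mol reaction energy in electronic energy between the separate, relaxed molecules of the two sides at M06-2X/6-31G(d)//B3LYP-D3(BJ)/def2-SVP in the gas phase.

With the triple-zeta basis set, the result is an 8.8 kcal/mol barrier in electronic energy above the separated molecules at M06-2X/def2-TZVP//B3LYP-D3(BJ)/def2-SVP in the gas phase. As to the difference, in electronic energy in the gas phase, the change from B3LYP-D3(BJ)/def2-SVP to M06-2X/def2-TZVP//B3LYP-D3(BJ)/def2-SVP raises the barrier, counted from the separated molecules, by 7.0 kcal/mol. Product and reactants are separated here by a -29.1 kcal/mol reaction energy in electronic energy between the separate, relaxed molecules of the two sides at M06-2X/def2-TZVP//B3LYP-D3(BJ)/def2-SVP in the gas phase.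

The remaining level assigns the step a 10.9 kcal/mol barrier in electronic energy above the separated molecules at ωB97X-D/def2-TZVP//B3LYP-D3(BJ)/def2-SVP in the gas phase, with a -29.2 kcal/mol reaction energy in electronic energy between the separate, relaxed molecules of the two sides at ωB97X-D/def2-TZVP//B3LYP-D3(BJ)/def2-SVP in the gas phase. For this final entry, in electronic energy in the gas phase, the change from B3LYP-D3(BJ)/def2-SVP to ωB97X-D/def2-TZVP//B3LYP-D3(BJ)/def2-SVP raises the barrier, counted from the separated molecules, by 9.0 kcal/mol.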